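`[CH:9]#[N+:8][O-:1].COc1ccc(C[C:5]#[CH:4])cc1>>COc1ccc(C[c:5]2[cH:9][n:8][o:1][cH:4]2)cc1`

`FC(F)(F)[C:9]#[N+:8][O-:1].COc1ccc(C[C:5]#[CH:4])cc1>>COc1ccc(C[c:5]2[c:9](C(F)(F)F)[n:8][o:1][cH:4]2)cc1`

The two reactions drawn here belong to one class: read from left to right, each is a 1,3-dipolar cycloaddition of a nitrile oxide to an alkyne.

Same in both the hydrogen member and the trifluoromethyl member: the alkyne. C4 is its terminal carbon, still carrying a hydrogen, and C5 is the inner carbon. C5 is tied through a methylene link to a benzene ring, with a methoxy group para to that link. The drawing leaves this side chain untouched.

The other molecule is a nitrile oxide, a chain of three atoms: C9 triple-bonded to N8, and N8 bonded to O1. N8 has the formal positive charge, O1 the formal negative one.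

Two bonds form, the same two in both members. C9-C5 joins the carbon end of the nitrile oxide to the inner alkyne carbon, and O1-C4 joins its oxygen end to the terminal alkyne carbon. No bond is drawn as breaking.

The one change is the group on C9: a hydrogen in the hydrogen member, a trifluoromethyl group in the trifluoromethyl member. It sits directly on a reacting atom, one that takes a new bond.

Each product is an isoxazole, a neutral five-membered ring of O1, N8, C9, C5 and C4. In both products C5 bears the methylene link to the methoxyphenyl ring and C4 keeps its hydrogen. C9 bears the hydrogen in the hydrogen member and the trifluoromethyl group in the trifluoromethyl member.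

The two barriers have the same kind of zero: the separated molecules; each structure is the one optimised at B3LYP-D3(BJ)/def2-SVP, whatever the level of its energy; at 1.0 kcal/mol or less a gap counts as too close to call; the barriers are given in electronic energy, in the gas phase.

The hydrogen member comes to a barrier of 18.1 kcal/mol at M06-2X/def2-TZVP, the trifluoromethyl member to one of 15.2 kcal/mol; the gap is 2.9 kcal/mol, and the lower barrier is the trifluoromethyl member's.

At ωB97M-V/def2-TZVP the calculation gives 15.5 kcal/mol for the hydrogen member and 12.2 kcal/mol for the trifluoromethyl member; between the two lies a gap of 3.3 kcal/mol, the trifluoromethyl member being the lower.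

The change from M06-2X/def2-TZVP to ωB97M-V/def2-TZVP moves the hydrogen member's barrier by -2.6 kcal/mol and the trifluoromethyl member's by -3.0 kcal/mol; the trifluoromethyl member's barrier less the hydrogen member's makes a gap of -2.9 kcal/mol before the change and of -3.3 kcal/mol after, a move of 0.4 kcal/mol.

Over 101 counted pairs, made of 82 reactions of this class, a barrier's move has a median size of 3.0 kcal/mol, a gap's move one of 0.1 kcal/mol, and eight of ten gaps move by no more than 0.5 kcal/mol; 44 of the pairs have a gap that is called at M06-2X/def2-TZVP: at ωB97M-V/def2-TZVP the order is kept in 41 of these, turned round in none and too close to call in 3; the count takes in this pair too.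

As for a further pair of this class, the gap at M06-2X/def2-TZVP carries over to ωB97M-V/def2-TZVP as it is, within 0.5 kcal/mol in eight cases of ten; against a gap's 0.1 kcal/mol, a barrier's own median move is 3.0 kcal/mol: twice as much or more; what is counted is what the change of level does to a pair's gap, not the error of either level.

Worked on this pair: a move of 0.4 kcal/mol, within the allowance of 0.5 kcal/mol; and the order stands: the lower barrier is the trifluoromethyl member's at M06-2X/def2-TZVP and at ωB97M-V/def2-TZVP.

How often such an estimate holds was counted on some computed cases of the class; for further cases it may hold less often.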